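`C/[CH:6]=[CH:9]\[CH2:2][B:3](C)C`

The bonds to be made and broken, B3-C6 and B3-C2, belong to the reaction `C/[CH:6]=[CH:9]\[CH2:2][B:3](C)C>>C[C@H:6]([CH:9]=[CH2:2])[B:3](C)C`. As drawn, from left to right, this step is a 1,3-borotropic shift of an allylboron compound. The reactant is a neutral, open-chain trialkylborane. Its boron atom, B3, carries three carbon substituents: two methyl groups and the methylene carbon C2. C2 bears two hydrogens and is joined to C9, and C9, which bears one hydrogen, is doubly bonded to C6. C6 bears one hydrogen and a methyl group. Across the double bond, that methyl group and C2 stand cis as drawn. The three carbons C2, C9 and C6 form the allyl unit, with boron attached at its end C2 and the methyl-bearing carbon C6 at its other end. Four bonds change among these atoms. B3-C6 forms and B3-C2 breaks, while C2-C9 rises to a double bond and C9-C6 drops to a single bond. The two methyl groups on boron are spectators as drawn, and each carbon of the allyl unit has the same number of hydrogens on both sides of the equation. The product is an isomer of the reactant with a terminal vinyl group, in which the methylene carbon C2 is now doubly bonded to C9. C6 now bears B3, its methyl group, a hydrogen and C9. These four different substituents make C6 a stereocentre, drawn as one enantiomer. Geometries from B3LYP-D3(BJ)/def2-SVP; on them electronic energies in the gas phase, barriers from the reactant at its lowest located minimum. -2.5 kcal/mol: by so much this step's barrier moves from B3LYP-D3(BJ)/def2-SVP, 17.2 kcal/mol, to ωB97M-V/def2-TZVP, 14.7 kcal/mol. Over 49 steps of the class, computed alike, that change has a median of -1.6 kcal/mol; its middle eight tenths run from -2.9 kcal/mol to -0.7 kcal/mol: this step lies inside that span. For a next step of this class computed alike: add the class's median to the barrier at B3LYP-D3(BJ)/def2-SVP and allow for 1.3 kcal/mol: in eight of ten or more of these steps the sum lay that near the barrier at ωB97M-V/def2-TZVP. This step's own sum, 15.6 kcal/mol, misses its barrier at ωB97M-V/def2-TZVP by 0.9 kcal/mol: within the allowance; taken as it is, the barrier at B3LYP-D3(BJ)/def2-SVP misses that at ωB97M-V/def2-TZVP by 2.5 kcal/mol; this step is itself among the 49 steps counted.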